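What happens, bond by bond, in the step `CC(=O)[C:6]1=[CH:9][CH2:8][CH2:3][CH:11]=[C:7]1C.Cl[C:1]#[CH:2]>>CC(=O)[c:6]1[cH:9][cH:8][cH:3][cH:11][c:7]1C.Cl[CH:1]=[CH2:2]`, where partner A is `CC(=O)[C:6]1=[CH:9][CH2:8][CH2:3][CH:11]=[C:7]1C`, which bears C3, C6, C7, C8, C9, H8, C11 and H3, and partner B is `[CH:2]#[C:1]Cl`, which bears C1 and C2, and how high is its barrier?

Of the frontier orbitals, partner A has the HOMO of partner A at -6.1 eV at B3LYP-D3(BJ)/def2-SVP and the LUMO of partner A at -1.7 eV at B3LYP-D3(BJ)/def2-SVP. Partner B has the HOMO of partner B at -7.5 eV at B3LYP-D3(BJ)/def2-SVP and the LUMO of partner B at 0.9 eV at B3LYP-D3(BJ)/def2-SVP. Which occupied orbital lies closest to an empty orbital across the pair? The gap from the HOMO of partner B to the LUMO of partner A at B3LYP-D3(BJ)/def2-SVP, 5.9 eV, is smaller than the gap from the HOMO of partner A to the LUMO of partner B at B3LYP-D3(BJ)/def2-SVP, 7.0 eV.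

The step drawn here, read from left to right, is a transfer of two hydrogens from a cyclohexadiene to an alkyne, drawn as one step.

The structures give the bond changes. The six-membered ring of partner A has double bonds between C6 and C9 and between C7 and C11. An acetyl group stands on C6 and a methyl group on C7. C8 and C3 are neighbouring ring carbons; H8 sits on C8 and H3 on C3. Partner B has chlorine on C1 and one hydrogen on C2. Two bonds form, H8-C2 and H3-C1, and two break, H8-C8 and C3-H3. The ring becomes a benzene ring, and the triple bond between C1 and C2 becomes a double bond with chlorine still on C1. Three questions are open. How far have these four bonds come at the saddle point? Do the hydrogens move as a pair? Which partner gives electrons?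

Note that bond orders are Wiberg bond orders in the IAO basis and charges are IAO charges, at B3LYP-D3(BJ)/def2-SVP.

The optimised saddle point has lengths of 1.56 Å for H8-C2 and 1.53 Å for H3-C1 and 1.24 Å for H8-C8 and 1.23 Å for C3-H3 at the transition state. The two new bonds arrive at H8-C2 at 1.09 Å at the product end of the path and H3-C1 at 1.09 Å. The two breaking bonds set out from H8-C8 at 1.10 Å at the reactant end of the path and C3-H3 at 1.11 Å. In bond order, the bond order of H8-C2 at the transition state, 0.28, and that of H3-C1, 0.28, are about the same, and the bond order of H8-C8 at the transition state, 0.63, and that of C3-H3, 0.64, are about the same. As for the pairing, along the path H8-C2 and H3-C1 change together, and along the path H8-C8 and C3-H3 change together. The step has a synchronicity of 0.97 at the transition state, and the path runs in one stage. Where on the path does the saddle point lie? On average the four forming and breaking bonds stand at 31% of their change in bond order at the transition state, and the saddle point is early. The electrons are settled by the charge transfer: partner A has given up 0.13 e of charge at the transition state, and partner B has taken up 0.13 e of charge at the transition state.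

Now the energies. Unless the sentence names something else, read every energy as electronic energy at ωB97M-V/def2-TZVP on geometries from B3LYP-D3(BJ)/def2-SVP in the gas phase and every barrier as measured from the complex of the two partners.

How high is the climb? The calculation gives a barrier of 37.2 kcal/mol above the complex of the two partners, in electronic energy at ωB97M-V/def2-TZVP//B3LYP-D3(BJ)/def2-SVP in the gas phase.

What does bending each partner into shape cost? The electronic distortion energy of partner A at B3LYP-D3(BJ)/def2-SVP in the gas phase, 20.6 kcal/mol, is larger than that of partner B, 15.0 kcal/mol. Against this cost stands an electronic interaction energy of -13.5 kcal/mol between the two distorted partners at the transition state at B3LYP-D3(BJ)/def2-SVP in the gas phase.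

Where does the step end? Its two ends are separated by a -57.7 kcal/mol reaction energy between the minima at the two ends of the path, in electronic energy at ωB97M-V/def2-TZVP//B3LYP-D3(BJ)/def2-SVP in the gas phase.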